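`COc1ccccc1[N:6]=[N+:4]=[N-:8].C[C:3]#[C:2]Br>>COc1ccccc1-[n:6]1[n:4][n:8][c:3](C)[c:2]1Br`

`CC(C)(C)[N:6]=[N+:4]=[N-:8].C[C:3]#[C:2]Br>>CC(C)(C)[n:6]1[n:4][n:8][c:3](C)[c:2]1Br`

One class holds both reactions shown: taken from left to right as drawn, either one is a 1,3-dipolar cycloaddition of an azide to an alkyne.

The 2-methoxyphenyl member and the tert-butyl member share one alkyne on the left-hand side: a C2-C3 triple bond with bromine on C2 and a methyl group on C3. Beside it stands an organic azide, a chain of three nitrogens, N6, N4 and N8, with a carbon group on N6 and N8 at the free end. The right-hand side of each reaction is a single molecule built around a five-membered ring of three nitrogens and two carbons. It has two bonds that the left-hand side lacks: N6-C2 and N8-C3, which close the ring. The triple bond between C2 and C3 is gone, and those two carbons are now joined by a ring bond. The azide's drawn run of double bonds is gone as well.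

One group is changed. In the 2-methoxyphenyl member, N6 carries a benzene ring, and the ring carbon next to the one on N6 bears a methoxy group, with two ring carbons between its oxygen and N6. In the tert-butyl member, N6 carries a carbon bearing three methyl groups. On both sides of each reaction, the group stands directly on N6, an atom with a new bond. On the right-hand side, that places it next to C2, the ring carbon bearing bromine.

One definition serves both members: right-hand side less left-hand side, taken between the separate, relaxed molecules of the two sides; which member has the lower, that is the more negative, reaction energy is said only for differences above 1.0 kcal/mol; the four reaction energies are electronic energies, computed at B3LYP-D3(BJ)/def2-SVP; the four numbers rest on the structures optimised in the gas phase.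

In the gas phase, -71.3 kcal/mol is computed as the reaction energy of the 2-methoxyphenyl member, -73.3 kcal/mol as that of the tert-butyl member, so that the tert-butyl member lies 2.0 kcal/mol lower.

For the reaction energy in a conductor-like polarizable continuum model of toluene the calculation returns -72.4 kcal/mol for the 2-methoxyphenyl member and -73.5 kcal/mol for the tert-butyl member, so that the tert-butyl member lies 1.1 kcal/mol lower.

Run the tert-butyl member's reaction forwards and the 2-methoxyphenyl member's backwards, on paper: the energy of that exchange is the tert-butyl member's reaction energy less the 2-methoxyphenyl member's.

The 2-methoxyphenyl member's reaction energy shifts by -1.1 kcal/mol between the gas phase and the conductor-like model of toluene; the tert-butyl member's shifts by -0.2 kcal/mol; the difference reads -2.0 kcal/mol in the gas phase and -1.1 kcal/mol in the conductor-like model of toluene and so changes by 0.9 kcal/mol.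

For this class the count runs over 420 pairs, which draw on 327 reactions: 0.2 kcal/mol is the median size of a difference's change, 0.6 kcal/mol that of a reaction energy's shift; in eight pairs out of ten the change is 0.6 kcal/mol or less; 264 pairs can be ranked in the gas phase, and in the conductor-like model of toluene the ranking is unchanged in 237, reversed in none and lost, as too close, in 27; that count includes this pair.

If a further pair from the class is to be judged, the difference in the gas phase is kept as the estimate in the conductor-like model of toluene, with 0.6 kcal/mol either way covering eight cases out of ten; the lower member stays the lower in 237 of 264 pairs that can be ranked; one reaction energy alone shifts by 0.6 kcal/mol in the median, at least double the 0.2 kcal/mol of a difference; the 0.6 kcal/mol reflects how the differences scatter, not how accurate the continuum model is.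

For this pair the rule is off by 0.9 kcal/mol, a miss outside the 0.6 kcal/mol that covers eight pairs in ten; the tert-butyl member stays the lower member, in the gas phase and in the conductor-like model of toluene.

How often such an estimate holds was counted on some computed cases of the class; for further cases it may hold less often.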